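What becomes of this five-membered ring when it splits, and how large is the barrier of that step?

Start with the drawing, `C[N:7]1N[C:2](=O)[CH2:3][C@@H:5]1C>>C[CH:5]=[CH2:3].C[N:7]1N[C:2]1=O`: C5 carries a methyl group and one hydrogen, N7 carries a methyl group, C2 carries the carbonyl oxygen, and C3 is a methylene group between C2 and C5. What changes in this step is this: a carbon-nitrogen bond forms, a carbon-carbon bond breaks, a carbon-nitrogen bond breaks and a carbon-carbon single bond becomes a double bond; the class of this step holds steps that start from one molecule, taken from two public data sets and computed anew, that share one pattern of such changes with it. The sorting looks at the changing bonds and at which of them share an atom, at nothing beyond in the molecule; the members hold up to 10 non-hydrogen atoms.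

The reactant, `C[C@H:5]1[CH2:3][C:2](=O)N[N:7]1C`, is one ring of five atoms: N7, C5, C3, C2 and an unlabelled nitrogen that bears one hydrogen and is bonded to both N7 and C2. That nitrogen and C2 with its oxygen make up an amide inside the ring. C5 is the one stereocentre of the molecule.

Two ring bonds break, C3-C2 and C5-N7. The new bond N7-C2 forms between two atoms that both flank the unlabelled nitrogen. C5-C3 rises to a double bond. At the saddle point the reacting atoms N7, C2, C3 and C5 form a ring of four atoms.

Two molecules result. `[CH2:3]=[CH:5]C` is propene: C3 now bears two hydrogens, C5 one hydrogen and the methyl group. `C[N:7]1N[C:2]1=O` is a ring of three atoms, N7, C2 and the unlabelled nitrogen, with C2 bearing the carbonyl oxygen and N7 its methyl group.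

The two barriers are taken from the minimum at the reactant end of the path; one level serves throughout, B3LYP-D3(BJ)/def2-SVP, for geometries and harmonic frequencies too; free energies are for an ideal gas at 1 atm, 298.15 K; in this class one molecule passes through the saddle point. To reach a free energy of activation the electronic barrier is corrected for zero-point energy, for thermal enthalpy and, through minus the temperature times its change, for entropy. For this step the calculation gives 92.7 kcal/mol in electronic energy and 87.5 kcal/mol in free energy: its correction is -5.2 kcal/mol. -1.5 kcal/mol is the entropy term by itself: translation and nearly all rotation of the single molecule carry through to the saddle point unchanged. Counted over 387 of the class's steps, the correction has a median of -1.9 kcal/mol; the middle four fifths reach from -3.4 kcal/mol to -0.8 kcal/mol; the step told here lies under that range. For a further step of the class: its electronic barrier less 1.9 kcal/mol, margin 1.5 kcal/mol: enough in at least four of five counted steps. On this step the rule predicts 90.8 kcal/mol, the calculation finds 87.5 kcal/mol, 3.3 kcal/mol away, outside the margin.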